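Let us start with what is drawn. One partner is `C[NH:6][CH:8]=O`: N6 carries a methyl group and one hydrogen, and it is bonded to C8, the carbon of a formyl group. The other partner is `C/[N:2]=[N:4]/N`: N2 bears a methyl group, N4 bears an amino group, and N2 and N4 are joined by a double bond. The product is `CNN(C)N(N)C=O`. With the labels in place the whole change is `C[NH:6][CH:8]=O.C/[N:2]=[N:4]/N>>C[N:2]([N:4](N)[CH:8]=O)[NH:6]C`. We see that N4-C8 forms, that N2-N6 forms, and that N6-C8 breaks. The bond N4-N2 drops to a single bond. The four reacting atoms N2, N4, C8 and N6 make up a ring of four atoms at the transition state, and nothing else is there to help.

What would one expect from the drawing alone? The forecaster reasoned that the amide linkage is costly to destroy and that the double bond between the nitrogens is costly to give up as well. It thought that the new single bonds would pay back poorly, so the step should run uphill. The forecaster concluded that the transition state would sit late and look like the product. It also expected poor overlap in a four-centre arrangement, and so a high barrier. On the sequence, the forecaster pictured the lone pair of N6 reaching for N2 while N4 would lean toward C8. The forecaster argued that N2-N6 would change before N6-C8, with the amide linkage giving way at the end. The forecaster inferred that such staggering should split the path into two stages, a stage of bond making and then a stage of rupture.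

Now we walk the path, and two conventions come in at this point. For the energies, what follows is electronic energy at B3LYP-D3(BJ)/def2-SVP in the gas phase wherever nothing else is named, with each barrier counted from the complex of the two partners. For the bonds, the bond orders are of Wiberg's kind, in the IAO basis.

We go to the top of the profile and look at all three forming or breaking bonds of the ring at once: 42% into the stretch of the path in which the bonds change, the electronic energy at B3LYP-D3(BJ)/def2-SVP in the gas phase stands at 79.1 kcal/mol above the complex of the two partners; N4-C8 is 1.71 Å long (bond order 0.61), N2-N6 is 1.88 Å long (0.53), N6-C8 is 1.61 Å long (0.75). Written as the height of the step, the calculation gives a barrier of 79.1 kcal/mol in electronic energy above the complex of the two partners at B3LYP-D3(BJ)/def2-SVP in the gas phase. A single point on the same geometry yields a barrier of 79.1 kcal/mol in electronic energy above the complex of the two partners at ωB97M-V/def2-TZVP//B3LYP-D3(BJ)/def2-SVP in the gas phase. As to that height, the blind forecast of 48.0 kcal/mol for the barrier in electronic energy above the complex of the two partners at B3LYP-D3(BJ)/def2-SVP in the gas phase was 31.1 kcal/mol too low.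

Where on the path does this summit lie? The blind forecast that the transition state would be late does not hold: judged by how far the bond changes have come, the transition state is central.

Next we ask how the bond changes are spread over the path. The forecast that the path would run in two stages does not hold: along the path the bonds change in one stage. Concerning N2-N6 and N6-C8, the forecast that N2-N6 would change before N6-C8 along the path has the numbers leaning in its favour: the bond orders at the transition state put N2-N6 ahead, though it does not lead by enough on every measure for a firm call.

What remains is the product end of the stretch, where we look at how the formyl carbon and N6 stand to each other and at what the two new bonds have become: 100% into the stretch of the path in which the bonds change, the electronic energy at B3LYP-D3(BJ)/def2-SVP in the gas phase stands at 47.1 kcal/mol above the complex of the two partners; N4-C8 is 1.42 Å long (bond order 1.04), N2-N6 is 1.46 Å long (0.97), N6-C8 is 2.36 Å long (0.06).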